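Let us begin with what our forecaster sees: the structures, the bonds that change, the level, the medium and the question asked. It sees no number from any calculation. We put the same drawing on the board and read it slowly, at the pace of somebody with only a marker in hand.

The drawing is `FC(F)[CH2:3][OH:6].C/[N:9]=[CH:1]/CC(F)(F)F>>FC(F)[CH:3]=[O:6].C[NH:9][CH2:1]CC(F)(F)F`.

The step drawn here, read from left to right, is an uncatalysed transfer of two hydrogens from an alcohol to an imine.

Partner A is `[OH:6][CH2:3]C(F)F`, which bears H3, C3, O6 and H6, and partner B is `C/[N:9]=[CH:1]/CC(F)(F)F`, which bears C1 and N9.

Let us go through the atoms together. C3 carries the difluoromethyl group, the hydroxyl oxygen O6 and H3. C1 carries the trifluoroethyl group and is double-bonded to N9, which carries a methyl group. Two bonds break, H3-C3 and O6-H6, and two bonds form, H3-C1 and H6-N9. H3 travels from carbon to carbon, while H6 travels from oxygen to nitrogen. On the right of the arrow, C3-O6 rises to a double bond and C1-N9 drops to a single bond, which leaves an aldehyde and an amine.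

What can a reader of these structures make of that? The forecaster reasoned that the difluoromethyl group should make C3 a reluctant hydride donor. It reasoned that the same group should make the hydroxyl proton more acidic. The forecaster judged that the destabilised aldehyde should roughly balance the gain of the amine. It concluded that the step should be close to thermoneutral and that the transition state should be central. The forecaster expected H3-C3 to be stretched at the saddle point. It expected the forming H6-N9 bond to be slightly more advanced. The forecaster reasoned that the barrier should carry three burdens: two hydrogens moving at once, partial charge separation with no solvent to help, and a free-energy penalty for bringing two molecules together. It guessed a figure for the barrier and a figure for each of those two lengths.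

Now we turn to the calculation, and to the saddle point it locates, which carries a single imaginary frequency of 745i cm-1. Take the carbon that hands over H3: the optimised structures have an H3-C3 distance of 1.11 Å at the reactant end of the path and an H3-C3 distance of 1.26 Å at the transition state. The forecast of 1.38 Å for H3-C3 came out 0.12 Å too long. On the nitrogen side the computed path holds an H6-N9 distance of 1.02 Å at the product end of the path and an H6-N9 distance of 1.09 Å at the transition state. The forecast of 1.30 Å for H6-N9 came out 0.21 Å too long. For the oxygen we read an O6-H6 distance of 0.99 Å at the reactant end of the path and an O6-H6 distance of 1.49 Å at the transition state. For the carbon that receives H3 we read an H3-C1 distance of 1.12 Å at the product end of the path and an H3-C1 distance of 1.56 Å at the transition state.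

We want bond orders next, and charges after them. Charges are IAO charges and bond orders are Wiberg bond orders in the IAO basis, at B3LYP-D3(BJ)/def2-SVP. How far has each bond come? The hydrogen moving between the two carbons gives us two readings. H3-C3 has covered 36% of the way to its product bond order at the transition state, and H3-C1 has covered 33% of the way to its product bond order. The hydrogen moving between oxygen and nitrogen gives us two more. O6-H6 has covered 73% of the way to its product bond order, and H6-N9 has covered 72% of the way to its product bond order. On average the four forming and breaking bonds stand at 53% of their change in bond order. The blind forecast that the transition state would be central holds: this is a central transition state. Along the path the bonds change in one stage.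

What happens to the charges on the two atoms that give up their hydrogens? On the carbon side we read C3 with a charge of -0.05 e at the reactant end of the path and C3 with a charge of 0.05 e at the transition state. On the oxygen side we read O6 with a charge of -0.56 e at the reactant end of the path and O6 with a charge of -0.55 e at the transition state.

That leaves the energy of the step. Energies are given in free energy (harmonic, 1 M) at ωB97M-V/def2-TZVP//B3LYP-D3(BJ)/def2-SVP in the gas phase and a barrier is counted from the separated molecules, unless something else is named. Between the two sides of the arrow lies a reaction energy of 2.9 kcal/mol between the separate, relaxed molecules of the two sides, in free energy (harmonic, 1 M) at ωB97M-V/def2-TZVP//B3LYP-D3(BJ)/def2-SVP in the gas phase. How is the climb shared between the partners? The electronic distortion energy of partner B at B3LYP-D3(BJ)/def2-SVP in the gas phase, 10.6 kcal/mol, is smaller than that of partner A, 78.4 kcal/mol. The 78.4 kcal/mol of electronic energy to distort partner A, the 10.6 kcal/mol of electronic energy to distort partner B and the electronic interaction energy of -70.9 kcal/mol between them add up to the barrier of 18.1 kcal/mol in electronic energy above the separated molecules at B3LYP-D3(BJ)/def2-SVP in the gas phase.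

Now we look at the climb in free energy. With the saddle point and the minima on both sides kept as optimised at B3LYP-D3(BJ)/def2-SVP, the barrier in free energy (harmonic, 1 M) above the separated molecules in the gas phase comes to 27.1 kcal/mol at B3LYP-D3(BJ)/def2-SVP, 29.0 kcal/mol at B3LYP-D3(BJ)/6-31G(d), 33.5 kcal/mol at B3LYP-D3(BJ)/def2-TZVP, 39.7 kcal/mol at M06-2X/def2-TZVP and 38.9 kcal/mol at ωB97M-V/def2-TZVP. The blind forecast of 38.0 kcal/mol for the barrier in free energy (harmonic, 1 M) above the separated molecules at ωB97M-V/def2-TZVP//B3LYP-D3(BJ)/def2-SVP in the gas phase came out 0.9 kcal/mol too low, which counts as a hit.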